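How much does the barrier of this step change from one level of theory to another?

Begin with the ring of five reacting atoms at the saddle point of `C[S:6][O:1][C@@H:5](c1ccc(Cl)cc1)[C:4]#[CH:8]>>C[S@:6]([CH:8]=[C:4]=[CH:5]c1ccc(Cl)cc1)=[O:1]`: C5, O1, S6, C8 and C4. Read the left side along that chain. S6 carries a methyl group and is bonded to O1, O1 is bonded to C5, C5 carries the chlorophenyl ring and a hydrogen and is bonded to C4, and C4 is joined to the terminal carbon C8 by a triple bond. On the right side, S6 is bonded to C8, and O1 stands on S6 alone. So C8-S6 forms and C5-O1 breaks. The product is also drawn with double bonds at C4-C5, O1-S6 and C8-C4. As drawn, from left to right, this step is a [2,3]-sigmatropic rearrangement of a propargylic sulfenate to an allenyl sulfoxide.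

The saddle point and the minima on both sides were optimised at B3LYP-D3(BJ)/def2-SVP, the geometry's own level. Every other level here is a single point on those same geometries: B3LYP/6-31G(d), ωB97X-D/def2-SVP and ωB97X-D/def2-TZVP. Two questions are open. What does going to each of these three levels do to the barrier? And how high is the barrier at each of them? Unless something else is named, an energy here is an electronic energy at B3LYP-D3(BJ)/def2-SVP in the gas phase and a barrier is counted from the reactant at its lowest located minimum.

Start with the level whose name stands closest to the geometry's own. Going from B3LYP-D3(BJ)/def2-SVP to B3LYP/6-31G(d)//B3LYP-D3(BJ)/def2-SVP, in electronic energy in the gas phase, lowers the barrier, counted from the reactant at its lowest located minimum, by 1.5 kcal/mol. The next level keeps the basis set of the geometry's own level and carries another functional. Going from B3LYP-D3(BJ)/def2-SVP to ωB97X-D/def2-SVP//B3LYP-D3(BJ)/def2-SVP, in electronic energy in the gas phase, raises the barrier, counted from the reactant at its lowest located minimum, by 7.6 kcal/mol. The last one keeps that second functional and takes another basis set. Going from B3LYP-D3(BJ)/def2-SVP to ωB97X-D/def2-TZVP//B3LYP-D3(BJ)/def2-SVP, in electronic energy in the gas phase, raises the barrier, counted from the reactant at its lowest located minimum, by 2.6 kcal/mol.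

Now for the barriers themselves, with the geometry's own level at the head of the same order. On the geometries optimised at B3LYP-D3(BJ)/def2-SVP, the saddle point's and those of the minima on both sides, the barrier in electronic energy above the reactant at its lowest located minimum in the gas phase comes to 18.2 kcal/mol at B3LYP-D3(BJ)/def2-SVP, 16.7 kcal/mol at B3LYP/6-31G(d), 25.8 kcal/mol at ωB97X-D/def2-SVP and 20.8 kcal/mol at ωB97X-D/def2-TZVP.

What about the two ends of the path, the reactant and the product? The calculation starts with a reaction energy of 1.5 kcal/mol in electronic energy between the reactant and the product, each at its lowest located minimum at B3LYP-D3(BJ)/def2-SVP in the gas phase. Next comes a reaction energy of -3.5 kcal/mol in electronic energy between the reactant and the product, each at its lowest located minimum at B3LYP/6-31G(d)//B3LYP-D3(BJ)/def2-SVP in the gas phase. Then comes a reaction energy of 4.3 kcal/mol in electronic energy between the reactant and the product, each at its lowest located minimum at ωB97X-D/def2-SVP//B3LYP-D3(BJ)/def2-SVP in the gas phase. The series closes with a reaction energy of -8.6 kcal/mol in electronic energy between the reactant and the product, each at its lowest located minimum at ωB97X-D/def2-TZVP//B3LYP-D3(BJ)/def2-SVP in the gas phase.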